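The forecaster's first thought on seeing `O=[N+]([O-])c1ccc(-c2cc[n:7][c:2]([N:4]=[N+:3]=[N-:1])c2)cc1>>O=[N+]([O-])c1ccc(-c2cc[n:7]3[n:1][n:3][n:4][c:2]3c2)cc1` was that the ring nitrogen N7 would reach for N1, the terminal nitrogen of the azide on C2. The step drawn here, read from left to right, is an azide-tetrazole ring closure. What can be read off the drawing without any calculation? N7 and C2 are neighbours in the pyridine, the chain N4, N3, N1 hangs on C2, and the pyridine carbon para to N7 carries a para-nitrophenyl group. The drawn product holds a new five-membered ring fused to the pyridine. One bond forms, N7-N1, and none breaks. That leaves three things to be known: how high the barrier stands, how long N7-N1 is at the saddle point, and where on the path that saddle point lies.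

The forecaster reasoned that the reacting atoms stood close together from the start. It expected little distortion beyond turning the azide and bending the chain N4, N3, N1. The forecaster thought the nitrophenyl group would draw electron density from N7 and make it a weaker attacker of N1. It also thought the group would stabilise the open azide. Both effects should raise the barrier a little. The forecaster argued that the group was remote, so the increase should stay small, and it guessed a barrier height from that. The forecaster reasoned that N7-N1 would be only partly formed at the saddle point while the azide bending would be under way, and it guessed a length on that ground. The forecaster concluded that the transition state would be central.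

So what does the calculation have to say, and in what order should it be asked? The saddle point itself comes first, since everything else hangs on it. The optimised structure has a single imaginary frequency of 278i cm-1, and the path runs in one stage. How long is the new bond there? For scale, the end of the path has N7-N1 measuring 1.35 Å at the product end of the path. The saddle point geometry has N7-N1 measuring 1.97 Å at the transition state. The forecast of 2.05 Å for N7-N1 came out 0.08 Å too long, which counts as a hit.

A distance is one measure only; what does a second measure add? The bond orders are of Wiberg's kind, in the IAO basis and the charges are IAO charges, at B3LYP-D3(BJ)/def2-SVP. By that count the new bond stands at an N7-N1 bond order of 0.45 at the transition state, and N7-N1 has covered 37% of the way to its product bond order. Inside the azide and at its link to the ring, the same structure has a C2-N4 bond order of 1.19 and an N3-N1 bond order of 2.09. What of the two atoms that meet? N7 starts with a charge of -0.31 e on N7 at the reactant end of the path and reaches a charge of -0.18 e on N7 at the transition state. N1 starts with a charge of -0.12 e on N1 at the reactant end of the path and reaches a charge of -0.07 e on N1 at the transition state. Now the place of the saddle point along the path: the blind forecast that the transition state would be central does not hold: the saddle point is early.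

Energies remain, and they need a convention. Here it is: barriers are counted from the minimum at the reactant end of the path; unless something else is named they are given in electronic energy, in the gas phase, at B3LYP-D3(BJ)/def2-TZVP//B3LYP-D3(BJ)/def2-SVP. How do the two ends of the path stand to each other? The calculation arrives at a reaction energy in electronic energy between the minima at the two ends of the path at B3LYP-D3(BJ)/def2-TZVP//B3LYP-D3(BJ)/def2-SVP in the gas phase that comes to 2.0 kcal/mol. What does a surrounding medium do to the climb? Going from the gas phase to the SMD (solvation model based on density) continuum model of acetonitrile at B3LYP-D3(BJ)/def2-SVP, in electronic energy, lowers the barrier, counted from the reactant at its lowest located minimum, by 2.4 kcal/mol. Next, going from the gas phase to the SMD (solvation model based on density) continuum model of toluene at B3LYP-D3(BJ)/def2-SVP, in electronic energy, lowers the barrier, counted from the reactant at its lowest located minimum, by 1.5 kcal/mol. And the climb to the saddle point itself? On the geometries optimised at B3LYP-D3(BJ)/def2-SVP, the saddle point's and those of the minima on both sides, the barrier in electronic energy above the minimum at the reactant end of the path in the gas phase comes to 20.9 kcal/mol at B3LYP-D3(BJ)/def2-SVP, 18.8 kcal/mol at B3LYP/6-31G(d), 18.1 kcal/mol at B3LYP-D3(BJ)/6-31G(d), 22.1 kcal/mol at ωB97X-D/def2-TZVP and 20.8 kcal/mol at B3LYP-D3(BJ)/def2-TZVP. The blind forecast of 23.0 kcal/mol for the barrier in electronic energy above the minimum at the reactant end of the path at B3LYP-D3(BJ)/def2-TZVP//B3LYP-D3(BJ)/def2-SVP in the gas phase came out 2.2 kcal/mol too high. On the same geometries the more reliable ωB97M-V/def2-TZVP gives this step a reaction energy of -3.6 kcal/mol. In electronic energy the step is therefore downhill, not uphill.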